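On seeing `CO[C:5]1=[CH:9][CH2:1][O:2][S@@:3](=O)[CH2:8]1`, the forecaster thought of a cycloreversion. The drawn ring has six atoms, and the products are `[CH2:1]=[CH:9][C:5](=[CH2:8])OC` and `O=[S:3]=[O:2]`. To get from one side to the other, C8-S3 breaks and C1-O2 breaks. The forecaster pictured one transition state in which the two heteroatom bonds would be partly broken. The forecaster reasoned that the carbon-sulfur bond should be the weaker of the two and that sulfur could keep partial bonding over a greater range. It expected C8-S3 to stand at the greater absolute distance, and it expected the two bonds to be stretched by a like fraction of their lengths. The forecaster judged the change in electronic energy to be moderate, so the saddle point should lie about midway along the path. For the barrier it expected the range usual for such extrusions, and it thought that the methoxy group on C5 would take something off that range.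

What has to be known before any of this can be weighed? To begin with, how the ring looks before anything moves. The optimised structure has C8-S3 measuring 1.85 Å at the reactant end of the path and C1-O2 measuring 1.43 Å.

Where, then, does the carbon-sulfur bond stand at the saddle point? The reacting atoms there form a ring of six atoms, in the exo arrangement, and the geometry shows C8-S3 measuring 2.21 Å at the transition state. On that distance, the forecast of 2.45 Å for C8-S3 was 0.24 Å too long.

And the carbon-oxygen bond? In the same structure one finds C1-O2 measuring 1.94 Å. The forecast of 2.05 Å for C1-O2 was 0.11 Å too long, which counts as a hit.

Is this point a true saddle, and which motion carries the molecule across it? The frequency analysis yields a single imaginary frequency of 371i cm-1. Within that mode, C1-O2 makes up 81% of the stretching of the two breaking bonds in the imaginary mode, and C8-S3 makes up 19% of the stretching of the two breaking bonds in the imaginary mode.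

Lengths of bonds between different elements are awkward to set side by side. How far each bond has come needs another yardstick, and the yardstick needs a definition: charges are IAO charges and bond orders are Wiberg bond orders in the IAO basis, at B3LYP-D3(BJ)/def2-SVP. By that count, C8-S3 has made 49% of its change in bond order at the transition state, and C1-O2 has made 56% of its change in bond order. For the pair, the two breaking bonds have made 53% of their change in bond order on average. The carbon skeleton can be asked the same question, and it shows a C8-C5 bond order of 1.27, a C9-C1 bond order of 1.42 and a C5-C9 bond order of 1.37. The bond changes as a whole are described by a synchronicity of 0.93 at the transition state. As to the place of the saddle point on the path, the blind forecast that the transition state would be central holds: the saddle point is central.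

Does charge move as the bonds stretch? On the departing oxygen the analysis assigns a charge of -0.56 e on O2 at the reactant end of the path and a charge of -0.68 e on O2 at the transition state. Sulfur carries a charge of 1.25 e on S3 at the reactant end of the path and a charge of 1.26 e on S3 at the transition state.

What remains is the height of the climb, and an energy means nothing until its convention is fixed. The convention is this: what follows is electronic energy at ωB97M-V/def2-TZVP on geometries from B3LYP-D3(BJ)/def2-SVP in the gas phase wherever nothing else is named, with each barrier counted from the reactant at its lowest located minimum. How do the two sides of the reaction stand to each other? The computed answer is a reaction energy in electronic energy between the separate, relaxed molecules of the two sides at ωB97M-V/def2-TZVP//B3LYP-D3(BJ)/def2-SVP in the gas phase that comes to 8.7 kcal/mol. How does a surrounding medium bear on the barrier? For the polar case, going from the gas phase to the SMD (solvation model based on density) continuum model of acetonitrile at B3LYP-D3(BJ)/def2-SVP, in electronic energy, lowers the barrier, counted from the reactant at its lowest located minimum, by 1.1 kcal/mol. For the other medium, going from the gas phase to the SMD (solvation model based on density) continuum model of toluene at B3LYP-D3(BJ)/def2-SVP, in electronic energy, moves the barrier, counted from the reactant at its lowest located minimum, by 0.4 kcal/mol, which counts as about the same. How high, finally, is the barrier itself? The calculation arrives at a 24.1 kcal/mol barrier in electronic energy above the reactant at its lowest located minimum at ωB97M-V/def2-TZVP//B3LYP-D3(BJ)/def2-SVP in the gas phase. Against this number, the blind forecast of 27.0 kcal/mol for the barrier in electronic energy above the reactant at its lowest located minimum at ωB97M-V/def2-TZVP//B3LYP-D3(BJ)/def2-SVP in the gas phase was 2.9 kcal/mol too high.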